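Start with the thione `C[C:5](=[S:6])c1ncco1`. C5 is doubly bonded to S6 and carries a methyl group and an oxazole ring, joined through the ring carbon that stands between the ring's nitrogen and its oxygen. The partner of the hydrogen member is `[CH:2]#[N+:4][O-:8]`, with a hydrogen on C2; the partner of the methyl member is `C[C:2]#[N+:4][O-:8]`, with a methyl group on C2. In both, C2 is triply bonded to N4, and N4 carries O8. The drawn formal charges are positive on N4 and negative on O8.

The hydrogen member runs as `[CH:2]#[N+:4][O-:8].C[C:5](c1ncco1)=[S:6]>>C[C@@:5]1(c2ncco2)[O:8][N:4]=[CH:2][S:6]1`, and the methyl member as `C[C:2]#[N+:4][O-:8].C[C:5](c1ncco1)=[S:6]>>C[C:2]1=[N:4][O:8][C@:5](C)(c2ncco2)[S:6]1`. C2-S6 forms and O8-C5 forms, so a ring of five atoms closes, made up of C2, N4, O8, C5 and S6.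

The two members differ in one group, and it sits on C2 itself, an atom that gains a bond. O8, the atom of this partner that takes up the other new bond, is joined to C2 through N4. Nothing on the thione differs. What does the swap do to the barrier? Does it reach C2-S6 alone, or O8-C5 as well? Do the charges differ on the atoms of the new bonds?

Take the barrier. Barriers are counted from the separated molecules; unless something else is named they are given in electronic energy, in the gas phase, at ωB97M-V/def2-TZVP//B3LYP-D3(BJ)/def2-SVP. With the group on C2 as the one change, going from the hydrogen member to the methyl member lowers the barrier in electronic energy above the separated molecules at ωB97M-V/def2-TZVP//B3LYP-D3(BJ)/def2-SVP in the gas phase by 2.6 kcal/mol, from 5.9 kcal/mol to 3.3 kcal/mol.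

What do the two saddle points look like? The bond orders are of Wiberg's kind, in the IAO basis and the charges are IAO charges, at B3LYP-D3(BJ)/def2-SVP. On their place along the path, the transition state is early in both members.

The group stands on C2. The bond to ask about is C2-S6, and then O8-C5, with the charges on O8 and C5 beside them. The two members are about the same in the share of its change in bond order that C2-S6 has made, the share of its change in bond order that O8-C5 has made, the charge on O8 and the charge on C5, all at the transition state.

Where does the step end? The reaction energy in electronic energy between the separate, relaxed molecules of the two sides at ωB97M-V/def2-TZVP//B3LYP-D3(BJ)/def2-SVP in the gas phase for the hydrogen member, -43.5 kcal/mol, and that for the methyl member, -44.0 kcal/mol, are about the same.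

Back at the transition state, two charges remain, those on C2 and S6. At the carbon that carries the varied group, the charge on C2 at the transition state of the hydrogen member, -0.14 e, is more negative than that at the transition state of the methyl member, 0.05 e. At the sulfur of the thione, the charge on S6 at the transition state of the methyl member, -0.07 e, is more negative than that at the transition state of the hydrogen member, -0.02 e.

Does the charge on S6 at the transition state go along with the barrier here?

In this pair the lower barrier in electronic energy above the separated molecules at ωB97M-V/def2-TZVP//B3LYP-D3(BJ)/def2-SVP in the gas phase goes with the more negative charge on S6 at the transition state.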